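A: The forecaster could see the drawn structures and the list of bonds that change, and it saw no number of the calculation. The reaction stood before it as drawn: `[C@@H]1(O)[C@@H](O)[C@H](Oc2ccc(/C=C/c3c([C@@]([O-:8])([NH+:7]4CCCC4)OCC(F)(F)F)c(ccc3)O)cc2)O[C@@H]([C@H]1O)CO.[c:6]1(cccc[nH:1]1)=[O:3]>>[C@H]1([C@H]([C@@H](O[C@@H]([C@H]1O)CO)Oc1ccc(cc1)/C=C/c1cccc(O)c1[C@]([N:7]1CCCC1)([OH:8])OCC(F)(F)F)O)O.[c:6]1([OH:3])[n:1]cccc1`.

B: Read me the reacting atoms on each side.

A: In the substrate, O8 carries a formal negative charge and N7 carries a formal positive charge along with H7. O8 and N7 are bonded to one carbon, which also bears the trifluoroethoxy group. In the pyridone, N1 carries H1 and C6 bears O3 as a double bond. In the products, O8 carries the former H1, N7 is neutral, and O3 carries the former H7 on a ring with a bare N1.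

B: So which bonds change?

A: Two bonds form, O8-H1 and H7-O3. Two break, N7-H7 and N1-H1. O3-C6 falls to a single bond.

A: As drawn, the step is a proton relay by way of 2-pyridone which converts a zwitterionic tetrahedral adduct into the neutral one.

B: What did the forecaster make of the barrier?

A: The forecaster judged that the charge-separated adduct should be very unstable. It expected a low barrier, and it reasoned that the loss of zero-point energy in the two stretching modes should reduce that barrier further.

B: And the lengths at the transition state?

A: The forecaster reasoned that the alkoxide should be by far the strongest base present and that the ring hydrogen should be fairly acidic. It expected H1 to be largely delivered to O8 at slightly above a normal hydroxyl length. The forecaster reasoned that H7 should need the developing negative charge on the pyridone oxygen to pull it across. It expected a longer H7-O3 distance in a partly formed range.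

B: Then to the calculation.

A: The neural network potential OrbMol v2 produced both geometries and energies. The measure is gas-phase free energy (low modes after Grimme, at 298 K and 1 atm), from the minimum on the reactant side, unless said otherwise; at the reactant end the molecules lie together as a single complex.

B: How high does the barrier lie?

A: The step needs a 2.4 kcal/mol barrier. The blind guess of 2.5 kcal/mol for the barrier ended up 0.1 kcal/mol too high. The path was traced from a single initial conformer.

B: Take the two bonds that break.

A: The computation finds N7-H7 of length 1.04 Å at the reactant end and N7-H7 at 1.09 Å in the transition structure. On the pyridone side it has N1-H1 measuring 1.05 Å at the path's reactant end and N1-H1 at 1.35 Å at the saddle. N7-H7 in the transition structure, 1.09 Å, is shorter than N1-H1, 1.35 Å.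

B: What do the bond orders say there?

A: The Wiberg bond orders come from GFN2-xTB. For the breaking bonds they come to an N7-H7 bond order of 0.71 at the saddle and an N1-H1 bond order of 0.37. Between O3 and C6 stands an O3-C6 bond order of 1.38.

B: Now O8-H1.

A: The computed structure shows an O8-H1 bond order of 0.49. In length, the calculation places O8-H1 at 0.99 Å at the product end and O8-H1 at 1.15 Å at the transition state. The forecast of 1.14 Å for O8-H1 turned out 0.01 Å too short.

B: And H7-O3?

A: The optimised structures show an H7-O3 bond order of 0.17. They have an H7-O3 distance of 1.00 Å in the path's last minimum and H7-O3 at 1.52 Å at the saddle point. The guess of 1.38 Å for H7-O3 turned out 0.14 Å too short. The potential stands in for ωB97M-V with def2-TZVPD. The energy of the saddle point was lowered by three tenths of a kcal/mol, a shift fitted to DFT on like steps.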